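Two bonds have to be made in `[CH:9]#[N+:5][CH2-:4].C[C:1](C)=[CH:2]Oc1ccccc1>>C[C:1]1(C)[CH2:4][N:5]=[CH:9][C@@H:2]1Oc1ccccc1`: C9-C2 and C4-C1. Both are new carbon-carbon bonds, and nothing is drawn as breaking outright. C2-C1 drops to a single bond, and C9-N5 drops from a triple to a double bond. The step drawn here, read from left to right, is a 1,3-dipolar cycloaddition of a nitrile ylide to an alkene.

I read the two partners by what is attached to what. In `[CH:9]#[N+:5][CH2-:4]` there are three heavy atoms in a row: C9 at one end carries a hydrogen and a triple bond to N5, N5 in the middle has the formal positive charge, and C4 at the other end is a methylene carbon with the formal negative charge. In `C[C:1](C)=[CH:2]Oc1ccccc1` the double bond joins C1, which carries two methyl groups, to C2, which carries one hydrogen and the phenoxy group through its oxygen.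

So each end of the three-atom unit needs a partner: C9 goes to C2, the carbon bearing oxygen, and C4 goes to C1, the carbon bearing the two methyl groups. The product `C[C:1]1(C)[CH2:4][N:5]=[CH:9][C@@H:2]1Oc1ccccc1` has a new five-membered ring. Reading round it from C1, one passes C4, N5, C9 and C2 and comes back to C1. C1 keeps both methyl groups and C2 keeps the phenoxy group. The phenyl ring takes no part in the drawn bond changes.

What I want from the calculation is the height of the climb and where its top lies on the path. Energies are given in electronic energy at B3LYP-D3(BJ)/def2-SVP in the gas phase and a barrier is counted from the complex of the two partners, unless something else is named. The bond orders are of Wiberg's kind, in the IAO basis.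

The atoms to watch are C9 and C2 on one side and C4 and C1 on the other. 3% into the stretch of the path in which the bonds change, the electronic energy at B3LYP-D3(BJ)/def2-SVP in the gas phase stands at 9.1 kcal/mol above the complex of the two partners; C9-C2 is 2.75 Å long (bond order 0.06), C4-C1 is 2.70 Å long (0.06).

How high is the barrier? The calculation gives a 14.9 kcal/mol barrier above the complex of the two partners, in electronic energy at B3LYP-D3(BJ)/def2-SVP in the gas phase. Beside it stands a 17.2 kcal/mol barrier above the complex of the two partners, in electronic energy at ωB97M-V/def2-TZVP//B3LYP-D3(BJ)/def2-SVP in the gas phase.

Where on the path does the transition state lie? The transition state comes at 32% of the stretch of the path in which the bonds change. And how far have the bond changes come there? Judged by how far the bond changes have come at the transition state, 27% on average (under 40% early, over 60% late), the transition state is early; the per cent of the stretch says where it lies on the way, which is another measure. The path runs in one stage.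

Beyond the transition state, look again at C9 with C2 and C4 with C1. 96% into the stretch of the path in which the bonds change, the electronic energy at B3LYP-D3(BJ)/def2-SVP in the gas phase stands at 41.3 kcal/mol below the complex of the two partners; C9-C2 is 1.77 Å long (bond order 0.88), C4-C1 is 1.65 Å long (0.93).

The path goes on beyond the point at 96% of that stretch: the energy there is still 16.5 kcal/mol above the minimum at the product end of the path. The calculation puts the step at a -57.8 kcal/mol reaction energy between the minima at the two ends of the path, in electronic energy at B3LYP-D3(BJ)/def2-SVP in the gas phase. This step's reaction energy is better taken from ωB97M-V/def2-TZVP, which on the same geometries gives -66.2 kcal/mol.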